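`[CH:3]#[N+:9][NH-:4].C=CC[CH:7]=[CH2:1]`

The ring of atoms in which the bonds change has five members: C3, N9 and N4 from `[CH:3]#[N+:9][NH-:4]`, C7 and C1 from `C=CC[CH:7]=[CH2:1]`. In `[CH:3]#[N+:9][NH-:4]` a chain of three atoms runs from C3, which carries one hydrogen and a triple bond to N9, through N9, which bears the positive formal charge, to N4, which bears the negative formal charge and one hydrogen. In `C=CC[CH:7]=[CH2:1]` the atoms C7 and C1 are the two carbons of one double bond: C1 is a methylene end, and C7 carries the chain that ends in the other double bond. As drawn, from left to right, this step is a 1,3-dipolar cycloaddition of a nitrile imine to an alkene.

The drawn product, `C=CC[C@@H:7]1[CH:3]=[N:9][NH:4][CH2:1]1`, shows how the two sets of atoms join. Read around the ring, the atoms stand in the sequence C3, N9, N4, C1, C7 and back to C3, so each end of the three-atom chain has taken one carbon of the double bond. C3-C7 and N4-C1 are the new bonds. C7-C1 drops to a single bond, and C3-N9, drawn triple in the reactant, is drawn double in the ring. N9-N4 is drawn single on both sides of the arrow. Both formal charges are gone from the drawn product, N4 keeps its hydrogen, and C7 is now a ring carbon that bears the side chain with its double bond.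

Three questions are open. How high is the barrier? Where on the path does the transition state lie? Do C3-C7 and N4-C1 change together or one after the other?

Throughout, energies are given in electronic energy at B3LYP-D3(BJ)/def2-SVP in the gas phase, unless something else is named, and a barrier is counted from the complex of the two partners. Likewise, the bond orders are of Wiberg's kind, in the IAO basis. The two distances to watch in the molecule are those between the atoms that become bonded: at 2% of the stretch of the path in which the bonds change the electronic energy at B3LYP-D3(BJ)/def2-SVP in the gas phase is 6.4 kcal/mol above the complex of the two partners, with C3-C7 at 2.72 Å (bond order 0.06), N4-C1 at 2.71 Å (0.06).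

The next place to look is the saddle point, the top of the climb. The transition state lies at 35% of the stretch of the path in which the bonds change. Judged by how far the bond changes have come, the transition state is early. The climb comes out as a barrier of 11.2 kcal/mol in electronic energy above the complex of the two partners at B3LYP-D3(BJ)/def2-SVP in the gas phase, beside a barrier of 13.0 kcal/mol in electronic energy above the complex of the two partners at ωB97M-V/def2-TZVP//B3LYP-D3(BJ)/def2-SVP in the gas phase.

The two new bonds can now be compared at that saddle point. Here, at the transition state, C3-C7 and N4-C1 are about equally far along. Over the whole stretch, C3-C7 is half changed at 51% of the stretch of the path in which the bonds change, and N4-C1 is half changed at 55% of that stretch. Along the path the bonds change in one stage.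

Beyond the saddle point, the same two distances are again the ones to read: at 75% of the stretch of the path in which the bonds change the electronic energy at B3LYP-D3(BJ)/def2-SVP in the gas phase is 14.7 kcal/mol below the complex of the two partners, with C3-C7 at 1.79 Å (bond order 0.82), N4-C1 at 2.00 Å (0.73). At 75% of that stretch the path is not yet at its end: the energy there lies 41.8 kcal/mol above the minimum at the product end of the path. The step has a -56.5 kcal/mol reaction energy in electronic energy between the minima at the two ends of the path at B3LYP-D3(BJ)/def2-SVP in the gas phase.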